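Two bonds have to be made in `[CH2:3]=[N+:8]=[N-:7].CC[C:1]#[C:5]C>>CC[C:1]1=[C:5](C)[N:7]=[N:8][CH2:3]1`: C3-C1 and N7-C5. On the left of the arrow C3-N8 is a double bond, and it drops to a single bond in the product. C1-C5 is drawn as a triple bond on the left and as a double bond on the right.

As drawn, from left to right, this step is a 1,3-dipolar cycloaddition of a diazo compound to an alkyne.

The product holds a five-membered ring of C1, C5, N7, N8 and C3, with an ethyl group on C1 and a methyl group on C5. At the saddle point, the reacting atoms form a ring of five atoms. That saddle point and the minima on both sides were optimised at B3LYP-D3(BJ)/def2-SVP, and each other level below is a single point on those same structures.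

How high is the barrier on these structures, and what energy separates the two sides of the reaction? Unless something else is named, barriers are counted from the separated molecules and given in electronic energy, in the gas phase, at B3LYP-D3(BJ)/def2-SVP. The calculation gives a 16.2 kcal/mol barrier at B3LYP-D3(BJ)/def2-SVP in the gas phase, in electronic energy, above the separated molecules. For the two sides it finds a reaction energy of -53.1 kcal/mol at B3LYP-D3(BJ)/def2-SVP in the gas phase, in electronic energy, between the separate, relaxed molecules of the two sides.

What does B3LYP/6-31G(d) make of the same structures? It assigns the step a 20.2 kcal/mol barrier at B3LYP/6-31G(d)//B3LYP-D3(BJ)/def2-SVP in the gas phase, in electronic energy, above the separated molecules. The two sides come out with a reaction energy of -51.4 kcal/mol at B3LYP/6-31G(d)//B3LYP-D3(BJ)/def2-SVP in the gas phase, in electronic energy, between the separate, relaxed molecules of the two sides. With B3LYP-D3(BJ)/def2-SVP as the reference, B3LYP/6-31G(d)//B3LYP-D3(BJ)/def2-SVP gives a barrier, counted from the separated molecules, that is 4.0 kcal/mol higher, in electronic energy in the gas phase.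

Keeping that basis set, what does B3LYP-D3(BJ)/6-31G(d) give? This single point assigns the step a 14.4 kcal/mol barrier at B3LYP-D3(BJ)/6-31G(d)//B3LYP-D3(BJ)/def2-SVP in the gas phase, in electronic energy, above the separated molecules. Its two sides stand at a reaction energy of -57.5 kcal/mol at B3LYP-D3(BJ)/6-31G(d)//B3LYP-D3(BJ)/def2-SVP in the gas phase, in electronic energy, between the separate, relaxed molecules of the two sides. With B3LYP-D3(BJ)/def2-SVP as the reference, B3LYP-D3(BJ)/6-31G(d)//B3LYP-D3(BJ)/def2-SVP gives a barrier, counted from the separated molecules, that is 1.8 kcal/mol lower, in electronic energy in the gas phase.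

Now another functional and another basis set at once: what does M06-2X/def2-TZVP give? The step receives a 21.1 kcal/mol barrier at M06-2X/def2-TZVP//B3LYP-D3(BJ)/def2-SVP in the gas phase, in electronic energy, above the separated molecules. Across the reaction there is a reaction energy of -50.7 kcal/mol at M06-2X/def2-TZVP//B3LYP-D3(BJ)/def2-SVP in the gas phase, in electronic energy, between the separate, relaxed molecules of the two sides. With B3LYP-D3(BJ)/def2-SVP as the reference, M06-2X/def2-TZVP//B3LYP-D3(BJ)/def2-SVP gives a barrier, counted from the separated molecules, that is 4.9 kcal/mol higher, in electronic energy in the gas phase.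

The basis set of the geometry returns in the remaining level, with a different functional: what does ωB97X-D/def2-SVP give? Here the step receives a 19.3 kcal/mol barrier at ωB97X-D/def2-SVP//B3LYP-D3(BJ)/def2-SVP in the gas phase, in electronic energy, above the separated molecules. The two sides are separated by a reaction energy of -59.1 kcal/mol at ωB97X-D/def2-SVP//B3LYP-D3(BJ)/def2-SVP in the gas phase, in electronic energy, between the separate, relaxed molecules of the two sides. With B3LYP-D3(BJ)/def2-SVP as the reference, ωB97X-D/def2-SVP//B3LYP-D3(BJ)/def2-SVP gives a barrier, counted from the separated molecules, that is 3.1 kcal/mol higher, in electronic energy in the gas phase.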